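The ring `C[c:6]1oc(=O)[cH:4][cH:3][cH:7]1` stands in all four members, and two of its carbons react. C6 carries a methyl group and is bonded to the ring oxygen. C4 carries a hydrogen and is bonded to the carbonyl carbon of the ring. C3 and C7 link C4 to C6 along one side of the ring, and the carbonyl carbon and the ring oxygen link them along the other. The second molecule is an alkyne, in the methoxy member `CO[C:2]#[CH:5]`. Its C5 carries a hydrogen, and its C2 carries the methoxy group.

What happens to these atoms? The methoxy member is drawn as `C[c:6]1oc(=O)[cH:4][cH:3][cH:7]1.CO[C:2]#[CH:5]>>CO[C:2]1=[CH:5][C@:6]2(C)OC(=O)[C@H:4]1[CH:3]=[CH:7]2`. Two bonds form, C4-C2 and C6-C5, and no bond breaks as drawn. The two alkyne carbons become a bridge across the ring. Inside the old ring, C3-C7 rises to a double bond. C4-C3 drops to a single bond, and C7-C6 drops to a single bond. C2-C5 drops to a double bond. C6 ends with four neighbours: the methyl carbon, the ring oxygen, C7 and C5. All four members are drawn with these same changes.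

Where, then, do the members differ? The ring never varies, and neither does the hydrogen on C5. The difference lies in the group on C2, the alkyne carbon that bonds to C4. The first atom of that group is bonded to C2 and stands one atom away from C5. Beside the methoxy alkyne stand three others: `C#CCO` with its hydroxymethyl group, `C#CSC` with its methylthio group and `C#CC(F)(F)F` with its trifluoromethyl group.

How do these groups sort as drawn? The atom bonded to C2 gives two pairs. In the methoxy member it is an oxygen, and in the methylthio member it is a sulfur; each of these atoms carries a methyl group. In the hydroxymethyl and trifluoromethyl members it is a carbon. That carbon bears a hydroxyl group and two hydrogens in the hydroxymethyl member, and three fluorines in the trifluoromethyl member.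

How high is the climb to the transition state in each member? What follows is electronic energy at ωB97M-V/def2-TZVP on geometries from B3LYP-D3(BJ)/def2-SVP in the gas phase wherever nothing else is named, with each barrier counted from the separated molecules. The four members line up in rising order of the barrier in electronic energy above the separated molecules at ωB97M-V/def2-TZVP//B3LYP-D3(BJ)/def2-SVP in the gas phase: the trifluoromethyl member, 20.6 kcal/mol; the hydroxymethyl member, 22.0 kcal/mol, and the methylthio member, 22.1 kcal/mol, and the methoxy member, 22.7 kcal/mol, about the same. The series spans a range of 2.1 kcal/mol between the lowest and the highest value of the barrier in electronic energy above the separated molecules at ωB97M-V/def2-TZVP//B3LYP-D3(BJ)/def2-SVP in the gas phase in the series.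

Does the reaction energy go along with the barrier here? The members run in rising order of the reaction energy in electronic energy between the separate, relaxed molecules of the two sides at ωB97M-V/def2-TZVP//B3LYP-D3(BJ)/def2-SVP in the gas phase: the methoxy member, -48.5 kcal/mol; the trifluoromethyl member, -44.4 kcal/mol; the methylthio member, -40.2 kcal/mol, and the hydroxymethyl member, -39.6 kcal/mol, about the same.

Next comes the transition state itself, the point on the path where the two new bonds are still forming. Charges are IAO charges and bond orders are Wiberg bond orders in the IAO basis, at B3LYP-D3(BJ)/def2-SVP. Where on the path does this point lie? The transition state is early in all four members.

How far has each new bond come there? Take the bond at C5, the end of the alkyne that carries the hydrogen. For C6-C5, the calculation places the members in rising order of the share of its change in bond order that C6-C5 has made at the transition state: the methoxy member, 32%, and the trifluoromethyl member, 32%, about the same; the hydroxymethyl member, 38%, and the methylthio member, 39%, about the same. Now take the bond at C2, the alkyne carbon that carries the varied group. C4-C2 has made 29% of its change in bond order at the transition state of the methoxy member, and C4-C2 has made 30% of its change in bond order at the transition state of the hydroxymethyl member. C4-C2 has made 27% of its change in bond order at the transition state of the methylthio member, and C4-C2 has made 32% of its change in bond order at the transition state of the trifluoromethyl member.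

How do the two new bonds stand to each other inside one member? C6-C5 and C4-C2 are about equally far along at the transition state of the methoxy member, and at the transition state of the trifluoromethyl member, C6-C5 and C4-C2 are about equally far along.

One more quantity remains, the charge on the reacting atoms. The varied group is bonded to C2. What charge does that atom carry at the transition state? Across the series, the members stand in rising order of the charge on C2 at the transition state: the methylthio member, -0.19 e; the trifluoromethyl member, -0.10 e; the hydroxymethyl member, -0.03 e; the methoxy member, 0.16 e.

What of its neighbour in the alkyne, the carbon that carries the hydrogen? The optimised structures hold a charge of -0.34 e on C5 at the transition state of the methoxy member and a charge of -0.24 e on C5 at the transition state of the hydroxymethyl member. The other two members show a charge of -0.26 e on C5 at the transition state of the methylthio member and a charge of -0.18 e on C5 at the transition state of the trifluoromethyl member.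

And the ring atom that meets this carbon, the one bearing the methyl group? The calculation has a charge of 0.27 e on C6 at the transition state of the methoxy member and a charge of 0.26 e on C6 at the transition state of the hydroxymethyl member. It has a charge of 0.26 e on C6 at the transition state of the methylthio member and a charge of 0.26 e on C6 at the transition state of the trifluoromethyl member.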